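`ClC[C:2](CCl)=[O+:8][O-:3].[OH2:5]`

C2-O5 forms, O3-H5 forms and O5-H5 breaks in this reaction: `ClC[C:2](CCl)=[O+:8][O-:3].[OH2:5]>>ClC[C:2](CCl)([O:8][OH:3])[OH:5]`. As drawn, from left to right, this step is an addition of the O-H bond of a single water or alcohol molecule across a carbonyl oxide, computed in the gas phase.

On the left stand two molecules. The carbonyl oxide is `[O-:3][O+:8]=[C:2](CCl)CCl`: its central carbon, C2, carries two chloromethyl groups and is double-bonded to O8, and O8, with a formal positive charge, is joined to O3, with a formal negative charge. The other molecule is water, `[OH2:5]`, whose oxygen O5 holds two hydrogens, one of them H5. On the right stands a single molecule, `[OH:3][O:8][C:2]([OH:5])(CCl)CCl`. H5 passes from O5 to O3, and O5 joins the central carbon. C2-O8 drops to a single bond. In the product C2 holds four single bonds: to the hydroxyl oxygen O5, to O8, and to the two chloromethyl carbons. O8, O3 and H5 make up a hydroperoxy group, and neither formal charge remains.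

The two levels differ in how the energy is computed, not in the structures: the geometries are those of B3LYP-D3(BJ)/def2-SVP; all energies are electronic energies in the gas phase; reaction energies are differences between the separate, relaxed molecules of the two sides. From B3LYP/def2-SVP to B3LYP-D3(BJ)/def2-SVP this step's reaction energy goes from -47.2 kcal/mol to -50.0 kcal/mol; that is a shift of -2.8 kcal/mol. Within the class, over 95 counted steps, the shift has a median of -4.5 kcal/mol, eight of ten from -6.9 kcal/mol to -2.8 kcal/mol; this step is among those counted and lies at the upper end of that span. With a further step of this class in hand, the estimate of the reaction energy at B3LYP-D3(BJ)/def2-SVP is the value at B3LYP/def2-SVP less 4.5 kcal/mol, allowing 2.4 kcal/mol, that span's farthest reach from its median; that margin is on the change of level alone. This step by the rule: -47.2 kcal/mol less 4.5 kcal/mol comes to -51.7 kcal/mol, against -50.0 kcal/mol at B3LYP-D3(BJ)/def2-SVP, 1.7 kcal/mol away, inside the margin.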